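The question is how high the barrier of the step `[CH2:1]=[NH+:3][CH2-:9].c1cc(C[C:5]#[CH:8])co1>>c1cc(C[C:5]2=[CH:8][CH2:1][NH:3][CH2:9]2)co1` stands and what its transition state looks like.

The forecaster pictured the ylide as a parent dipole with no stabilising group on either carbon. The forecaster inferred that such a dipole should be very reactive. The step drawn here, read from left to right, is a 1,3-dipolar cycloaddition of an azomethine ylide to an alkyne. Partner A is `[CH2:1]=[NH+:3][CH2-:9]`, which bears C1, N3 and C9, and partner B is `[CH:8]#[C:5]Cc1ccoc1`, which bears C5 and C8.

The drawing can be read as follows. In partner A, N3 stands between C1 and C9, with a formal positive charge on N3 and a formal negative charge on C9. Partner B has the triple bond C8-C5, with a hydrogen on C8, and a methylene group links C5 to a furan ring. Two bonds form, C1-C8 and C9-C5, and they close a five-membered ring of C1, N3, C9, C5 and C8. C8-C5 stays in that ring as a double bond, and C1-N3 drops to a single bond. The furan ring and its methylene link stay as drawn on both sides.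

The forecaster expected a low barrier from so reactive a dipole. The forecaster expected an early transition state as well. The partners should still stand apart there, the alkyne should be slightly bent, and the ylide should be close to planar. The forecaster reasoned that the two ends of the ylide are equivalent. Any unevenness would then have to come from the alkyne. The forecaster thought the unsubstituted terminal carbon C8 more accessible and more electrophilic than C5 with its furylmethyl group. The forecaster concluded that C1-C8 should be the shorter forming bond at the transition state and C9-C5 the longer one.

Now to the calculation. The saddle point of this step has a single imaginary frequency of 281i cm-1. The path has a single stage.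

How long are the two forming bonds at the saddle point? The optimised structure has a C1-C8 distance of 2.52 Å at the transition state. The forecast of 2.20 Å for C1-C8 proved 0.32 Å too short. The other new bond stands at a C9-C5 distance of 2.51 Å. On this distance, the forecast of 2.35 Å for C9-C5 proved 0.16 Å too short. For comparison, the finished ring has a C1-C8 distance of 1.51 Å at the product end of the path and a C9-C5 distance of 1.52 Å.

What do the bonds look like electronically at that point? Here by bond order is meant the Wiberg bond order in the IAO basis, by charge the IAO charge, at B3LYP-D3(BJ)/def2-SVP. The new links carry a C1-C8 bond order of 0.21 at the transition state and a C9-C5 bond order of 0.20. Of the old bonds, partner A keeps a C1-N3 bond order of 1.37 and an N3-C9 bond order of 1.35, and partner B keeps a C8-C5 bond order of 2.66.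

How far along the way does that put the structure? On average the two forming bonds stand at 18% of their change in bond order. The blind forecast that the transition state would be early holds: this is an early transition state. C1-C8 and C9-C5 are about equally far along at the transition state, and along the path C1-C8 and C9-C5 change together. In the imaginary mode the picture is the same: C1-C8 makes up 52% of the stretching of the two forming bonds in the imaginary mode, and C9-C5 makes up 48% of the stretching of the two forming bonds in the imaginary mode.

Which way does charge move between the partners? The frontier orbitals come in here. Partner A has the HOMO of partner A at -4.3 eV at B3LYP-D3(BJ)/def2-SVP and the LUMO of partner A at 0.1 eV at B3LYP-D3(BJ)/def2-SVP. Partner B has the HOMO of partner B at -6.4 eV at B3LYP-D3(BJ)/def2-SVP and the LUMO of partner B at 0.1 eV at B3LYP-D3(BJ)/def2-SVP. Across the pair, the gap from the HOMO of partner A to the LUMO of partner B at B3LYP-D3(BJ)/def2-SVP, 4.5 eV, is smaller than the gap from the HOMO of partner B to the LUMO of partner A at B3LYP-D3(BJ)/def2-SVP, 6.5 eV. The charges read the same way: partner A has given up 0.12 e of charge at the transition state, and partner B has taken up 0.12 e of charge at the transition state.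

That leaves the energies. Throughout, unless the sentence names something else, read every energy as electronic energy at ωB97M-V/def2-TZVP on geometries from B3LYP-D3(BJ)/def2-SVP in the gas phase and every barrier as measured from the separated molecules. Deforming the partners has its price: the electronic distortion energy of partner B at B3LYP-D3(BJ)/def2-SVP in the gas phase, 5.8 kcal/mol, is larger than that of partner A, 4.4 kcal/mol. Set against this stands an electronic interaction energy of -10.3 kcal/mol between the two distorted partners at the transition state at B3LYP-D3(BJ)/def2-SVP in the gas phase. The whole step, from reactants to product, comes with a -88.4 kcal/mol reaction energy between the separate, relaxed molecules of the two sides, in electronic energy at ωB97M-V/def2-TZVP//B3LYP-D3(BJ)/def2-SVP in the gas phase.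

How high, finally, is the climb? For the pair already in contact the path has a barrier of 4.4 kcal/mol above the complex of the two partners, in electronic energy at ωB97M-V/def2-TZVP//B3LYP-D3(BJ)/def2-SVP in the gas phase. The climb that the question asks about is a barrier of 1.6 kcal/mol above the separated molecules, in electronic energy at ωB97M-V/def2-TZVP//B3LYP-D3(BJ)/def2-SVP in the gas phase. The blind forecast of 6.0 kcal/mol for the barrier in electronic energy above the separated molecules at ωB97M-V/def2-TZVP//B3LYP-D3(BJ)/def2-SVP in the gas phase proved 4.4 kcal/mol too high.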